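On seeing `Clc1ccc([NH2:4])cc1.CC(F)=[C:3]=[O:9]>>C/C(F)=[C:3](/[NH2+:4]c1ccc(Cl)cc1)[O-:9]` the forecaster thought that C3 should be strongly electrophilic and that the attack of N4 should send negative charge onto O9. The step drawn here, read from left to right, is a binding step of an addition of a nitrogen nucleophile to a heterocumulene (the nitrogen binds to the middle carbon and the zwitterion forms). Partner A is `[NH2:4]c1ccc(Cl)cc1`, which bears N4, and partner B is `CC(F)=[C:3]=[O:9]`, which bears C3 and O9.

Read the drawing with me, as you would at the board. N4 carries two hydrogens and stands on a six-membered ring, with a chlorine on the ring atom opposite. C3 stands between O9 and a carbon that bears a fluorine and a methyl group, and it has a double bond on each side. Now look across the arrow. N4-C3 forms, C3-O9 drops to a single bond, N4 carries a positive formal charge and O9 a negative one.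

What would you make of the substituents with only this drawing in front of you? The forecaster reasoned that the fluorine should make C3 more electrophilic. It thought that the methyl group should sit away from the line of attack. The forecaster argued that the chlorine should make N4 a weaker nucleophile, and it assumed that conjugation with the ring should temper the nitrogen as well.

How high should the barrier be? The forecaster reasoned that the medium should stabilise the developing separation of charge. It expected the step to be accessible and yet to keep a barrier above the complex. The forecaster expected the entropic cost of organising the two partners to raise that barrier in free energy.

And where on the path should the transition state lie? The forecaster judged the zwitterion to be only moderately stabilised, so the transition state should be central. The forecaster pictured N4-C3 as well shortened from van der Waals contact yet still longer than a full single bond.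

You have heard the reasoning, so let us open the calculation and take it one question at a time. Here is the convention for the energies you are about to hear: barriers are counted from the complex of the two partners; the geometries were optimised in that medium too; unless something else is named they are given in free energy (harmonic, 1 M), in a conductor-like polarizable continuum model of tetrahydrofuran, at PBE0-D3(BJ)/def2-TZVP//B3LYP-D3(BJ)/ma-def2-SVP (with p functions on hydrogen).

Start with the frontier orbitals that the two molecules bring to the encounter. You have the HOMO of partner A at -5.9 eV at B3LYP-D3(BJ)/ma-def2-SVP (with p functions on hydrogen) and the LUMO of partner B at -2.3 eV at B3LYP-D3(BJ)/ma-def2-SVP (with p functions on hydrogen). Which pairing of occupied and empty orbitals offers the narrower gap? The gap from the HOMO of partner A to the LUMO of partner B at B3LYP-D3(BJ)/ma-def2-SVP (with p functions on hydrogen), 3.6 eV, is smaller than the gap from the HOMO of partner B to the LUMO of partner A at B3LYP-D3(BJ)/ma-def2-SVP (with p functions on hydrogen), 5.7 eV.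

Now go to the saddle point of this step, which has a single imaginary frequency of 35i cm-1. What does reaching it cost the two molecules in shape? The electronic distortion energy of partner B at B3LYP-D3(BJ)/ma-def2-SVP (with p functions on hydrogen) in a conductor-like polarizable continuum model of tetrahydrofuran, 1.1 kcal/mol, is larger than that of partner A, 0.0 kcal/mol. Against that stands an electronic interaction energy of -4.9 kcal/mol between the two distorted partners at the transition state at B3LYP-D3(BJ)/ma-def2-SVP (with p functions on hydrogen) in a conductor-like polarizable continuum model of tetrahydrofuran.

How high is the saddle point once everything is counted? The calculation gives a 2.3 kcal/mol barrier in free energy (harmonic, 1 M) above the complex of the two partners at PBE0-D3(BJ)/def2-TZVP//B3LYP-D3(BJ)/ma-def2-SVP (with p functions on hydrogen) in a conductor-like polarizable continuum model of tetrahydrofuran. The blind forecast of 12.0 kcal/mol for the barrier in free energy (harmonic, 1 M) above the complex of the two partners at PBE0-D3(BJ)/def2-TZVP//B3LYP-D3(BJ)/ma-def2-SVP (with p functions on hydrogen) in a conductor-like polarizable continuum model of tetrahydrofuran lies 9.7 kcal/mol over the calculated value.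

Where does the path end? Next comes a reaction energy in free energy (harmonic, 1 M) between the minima at the two ends of the path at PBE0-D3(BJ)/def2-TZVP//B3LYP-D3(BJ)/ma-def2-SVP (with p functions on hydrogen) in a conductor-like polarizable continuum model of tetrahydrofuran that comes to -3.4 kcal/mol.

Turn now to the forming bond, the one you watched across the arrow. In the optimised structures you find N4-C3 at 1.59 Å at the product end of the path and N4-C3 at 2.73 Å at the transition state. The forecast of 1.95 Å for N4-C3 is 0.78 Å shorter than the calculated value.

Has any charge moved at the saddle point? You need a word on terms here: by bond order is meant the Wiberg bond order in the IAO basis, by charge the IAO charge, at B3LYP-D3(BJ)/ma-def2-SVP (with p functions on hydrogen). At the nitrogen you can set N4 with a charge of -0.52 e at the reactant end of the path beside N4 with a charge of -0.49 e at the transition state. At the central carbon the pair is C3 with a charge of 0.39 e at the reactant end of the path and C3 with a charge of 0.38 e at the transition state. Between the two molecules, partner A has given up 0.05 e of charge at the transition state, and partner B has taken up 0.05 e of charge at the transition state.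

One question remains: how far have the bonds themselves come? The electronic structure at the saddle point shows a bond order of 0.05 for N4-C3 at the transition state and a bond order of 1.99 for C3-O9. N4-C3 has covered 7% of the way to its product bond order. The blind forecast that the transition state would be central does not hold: the transition state is early.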